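Groups at the reacting atoms, as drawn in `CO/[CH:7]=[CH:5]/[CH2:4][B:9](OC)OC.[CH2:2]=[O:8]>>CO[C@@H:7]([CH:5]=[CH2:4])[CH2:2][O:8][B:9](OC)OC`: C7 carries a methoxy group and one hydrogen, and a double bond joins it to C5. C5 carries one hydrogen and has a single bond to C4. C4 is a methylene carbon, and its remaining bond goes to the boron atom B9. Besides C4, B9 carries two methoxy groups, and these two stay on boron from left to right. The other partner is formaldehyde, `[CH2:2]=[O:8]`: C2 carries two hydrogens, and O8 is the carbonyl oxygen, bonded to C2 alone.

The step drawn here, read from left to right, is an allylboration of an aldehyde.

Now the bookkeeping, left to right. Two bonds form and one breaks. C7-C2 forms, and this new bond joins the methoxy-bearing carbon of the chain to the formaldehyde carbon. B9-O8 forms, and this new bond joins boron to the carbonyl oxygen. C4-B9 breaks. Three further bonds change order: C5-C4 rises to a double bond, C7-C5 drops to a single bond, and O8-C2 drops to a single bond.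

Note to self: the new carbon-carbon bond lands on C7, the methoxy-bearing end of the chain, and C4, the carbon that held boron, becomes the terminal methylene of a vinyl group.

The product is `[CH2:4]=[CH:5][C@@H:7]([CH2:2][O:8][B:9](OC)OC)OC`. Reading it atom by atom, C7 now carries the methoxy group, one hydrogen, the vinyl group built from C5 and C4, and C2. Those are four different groups, and the drawing fixes one configuration at this carbon. C2 is now a methylene carbon bonded to C7 and O8. O8 links C2 to B9, and B9 now carries three oxygens: O8 and those of its two methoxy groups. Boron has no bond to carbon left in the product.

Going round the reacting atoms in order gives C7, C2, O8, B9, C4, C5 and back to C7. At the saddle point these form a ring of six atoms, and the shape of that ring is a boat.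

At B3LYP-D3(BJ)/def2-SVP in the gas phase: electronic energies, counted from the complex of the two partners; a bond's progress is the share made of its change in Wiberg bond order between the path's two ends.

13.4 kcal/mol up to the saddle point, -34.7 kcal/mol from end to end of the path.

The saddle point in numbers: C7-C2 2.14 Å (bond order 0.37), B9-O8 1.52 Å (bond order 0.74) and C4-B9 1.81 Å (bond order 0.60).

There the three forming and breaking bonds have come 47% of their way on the mean; in its class, 67 steps computed alike, the median is 38% and eight of ten lie between 29% and 45%: this step lies over the upper end of that span.

Halved at the median of their reaction energies, -36.4 kcal/mol, these steps show a median of 34% at the saddle points of the more downhill half and of 43% in the other half: in this class the bonds have come less far at the saddle points of the more downhill steps; this step is of the less downhill half.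

Three classes, computed alike and ordered by their median reaction energies, each with that median and, behind it, the median of how far the bonds have come at its saddle points: this step's class, 67 steps: -36.4 kcal/mol, 38%; a 1,3-dipolar cycloaddition of an azide to an alkene, 434 steps: -21.0 kcal/mol, 35%; an electrocyclic ring opening of a cyclobutenone to a vinylketene, 632 steps: -1.5 kcal/mol, 59%.

On a next step of this step's class allow for 9 points to either side of the class's median: eight of ten or more of its steps lie within that; less far the more downhill that next step is.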